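Read as drawn, the reactant carries an aldehyde group at each end of a short chain, and the carbon next to one of these groups bears two hydroxyl groups: `O=[CH:4][C:8](O)(O)C[CH:5]=[O:7]>>O=[CH:4][O:7][CH:5]1C[C:8]1(O)O`. In this step, as in every member of its class, a carbon-carbon bond forms, a carbon-oxygen bond forms, a carbon-carbon bond breaks and a carbon-oxygen double bond becomes a single bond; the members are steps that start from one molecule, all from two public data sets and recomputed here. For the class it counts which bonds change and which of them share an atom, nothing else in the molecule; no member has more than 10 non-hydrogen atoms. C4 is the carbon of one aldehyde group, with one hydrogen and a double bond to its oxygen, and it is bonded directly to C8. Beside C4 and its two hydroxyl groups, C8 carries a methylene group, and that methylene carbon is also bonded to C5, the carbon of the other aldehyde group, whose oxygen is O7. C8-C4 breaks and C8-C5 forms. C4-O7 forms, and C5-O7 drops to a single bond. At the saddle point the reacting atoms C4, C5, O7 and C8 form a ring of four atoms. The product is a formate ester of a cyclopropane. C8, C5 and the methylene carbon make up its new ring of three atoms. C5 now bears O7 as an ester oxygen, C4 bears O7 in place of C8, and C8 bears C5 and its two hydroxyl groups. On geometries from B3LYP-D3(BJ)/def2-SVP throughout: electronic energies in the gas phase, with barriers from the minimum at the reactant end of the path. From B3LYP-D3(BJ)/def2-SVP to ωB97M-V/def2-TZVP this step's barrier goes from 72.3 kcal/mol to 71.4 kcal/mol: by -0.9 kcal/mol. For that change the class's median is -0.3 kcal/mol over 119 steps computed alike; eight of ten lie between -3.0 kcal/mol and +3.2 kcal/mol; this step lies inside that span. A small median move, -0.3 kcal/mol: the allowance is what to mind; the barrier at ωB97M-V/def2-TZVP of a next step computed alike is estimated by its barrier at B3LYP-D3(BJ)/def2-SVP with the class's median added, give or take 3.5 kcal/mol: of the steps counted, eight of ten or more bear that out. Two distances for this step: 0.9 kcal/mol between its barriers at B3LYP-D3(BJ)/def2-SVP and at ωB97M-V/def2-TZVP as they stand, 0.6 kcal/mol once the median is added (72.0 kcal/mol): the latter is within the allowance. This step belongs to the 119 steps counted.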